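The bonds to be made are named by the labels of the drawn reaction, `C[N-:6][N+:2]#[C:8]c1ccc([N+](=O)[O-])cc1.Cl[C:5]#[CH:9]>>C[n:6]1[n:2][c:8](-c2ccc([N+](=O)[O-])cc2)[c:5](Cl)[cH:9]1`: C8-C5 and N6-C9 are the two that form, and no connection between atoms is lost. The step drawn here, read from left to right, is a 1,3-dipolar cycloaddition of a nitrile imine to an alkyne. The nitrile imine `C[N-:6][N+:2]#[C:8]c1ccc([N+](=O)[O-])cc1` holds its reacting atoms in the chain N6, N2, C8. N6 bears a methyl group and a formal negative charge. N2 stands between N6 and C8, bears a formal positive charge, and is joined to C8 by a triple bond. C8 carries a benzene ring, and on that ring a nitro group stands in the para position. The alkyne `[CH:9]#[C:5]Cl` has C5 and C9 joined by a triple bond, with chlorine on C5 and hydrogen on C9. The product `C[n:6]1[cH:9][c:5](Cl)[c:8](-c2ccc([N+](=O)[O-])cc2)[n:2]1` has a five-membered ring of N6, N2, C8, C5 and C9, closed by the new bonds C8-C5 and N6-C9. C8-N2 and C5-C9, each drawn triple in the reactants, are ring bonds in it, and N6 and N2 carry no formal charge. In that ring N6 bears the methyl group, C8 the nitrophenyl group, C5 chlorine and C9 hydrogen, while N2 bears no substituent. In this class two molecules meet at the saddle point; level, geometries and harmonic frequencies: B3LYP-D3(BJ)/def2-SVP, gas phase; both barriers count from the separated molecules. To the electronic barrier is added the change in zero-point energy, the energy that a molecule's vibrations keep even at absolute zero. A correction of +0.7 kcal/mol leads from this step's barrier of 4.6 kcal/mol in electronic energy to 5.3 kcal/mol with zero-point energy. 155 steps of the class are counted: their median correction is +0.7 kcal/mol, and four of five run from +0.4 kcal/mol to +1.1 kcal/mol; this step's correction lies inside that range. An estimate for a further step of the class: its electronic barrier and 0.7 kcal/mol on top, give or take 0.4 kcal/mol; at least four counted steps in five bear that out. On this step the rule predicts 5.3 kcal/mol, the calculation finds 5.3 kcal/mol, 0.0 kcal/mol away, inside the margin.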